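In `COC[C:7]1=[C:2](C)[CH2:6][N:8]=[N:1][CH2:4]1>>COC[C:7]([C:2](C)=[CH2:6])=[CH2:4].[N:8]#[N:1]`, two bonds have to break, C6-N8 and C4-N1, and both belong to the six-membered ring of `COC[C:7]1=[C:2](C)[CH2:6][N:8]=[N:1][CH2:4]1`. Between atoms that are not yet joined, nothing has to form. The remaining changes lie in bonds already present: C6-C2 rises to a double bond, C7-C4 rises to a double bond, N1-N8 rises to a triple bond, and C2-C7 drops to a single bond. The methyl group stays on C2 and the methoxymethyl group stays on C7. The two nitrogen atoms leave as `N#N`, and the four ring carbons remain as the open chain of `C=C(C)C(=C)COC`. The step drawn here, read from left to right, is a retro-Diels-Alder loss of dinitrogen from a 3,6-dihydropyridazine to a diene.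

The saddle point and the minima on both sides were optimised at B3LYP-D3(BJ)/def2-SVP; each other level named here is a single point on those geometries. How high does the saddle point stand above the reactant? What energy separates the two sides? How far do these two numbers differ from level to level?

Energies are given in electronic energy at B3LYP-D3(BJ)/def2-SVP in the gas phase, unless something else is named, and a barrier is counted from the reactant at its lowest located minimum. This step has a barrier of 11.1 kcal/mol in electronic energy above the reactant at its lowest located minimum at B3LYP-D3(BJ)/def2-SVP in the gas phase. Beside this barrier stands a reaction energy in electronic energy between the separate, relaxed molecules of the two sides at B3LYP-D3(BJ)/def2-SVP in the gas phase that comes to -29.9 kcal/mol.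

The next level is M06-2X/6-311+G(d,p). For the same step the calculation gives a barrier of 13.4 kcal/mol in electronic energy above the reactant at its lowest located minimum at M06-2X/6-311+G(d,p)//B3LYP-D3(BJ)/def2-SVP in the gas phase. The two sides are separated by a reaction energy in electronic energy between the separate, relaxed molecules of the two sides at M06-2X/6-311+G(d,p)//B3LYP-D3(BJ)/def2-SVP in the gas phase that comes to -35.2 kcal/mol. In electronic energy in the gas phase, the change from B3LYP-D3(BJ)/def2-SVP to M06-2X/6-311+G(d,p)//B3LYP-D3(BJ)/def2-SVP raises the barrier, counted from the reactant at its lowest located minimum, by 2.3 kcal/mol.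

Another basis set enters with M06-2X/def2-TZVP. Here the step shows a barrier of 13.7 kcal/mol in electronic energy above the reactant at its lowest located minimum at M06-2X/def2-TZVP//B3LYP-D3(BJ)/def2-SVP in the gas phase. Its two sides come with a reaction energy in electronic energy between the separate, relaxed molecules of the two sides at M06-2X/def2-TZVP//B3LYP-D3(BJ)/def2-SVP in the gas phase that comes to -36.4 kcal/mol. In electronic energy in the gas phase, the change from B3LYP-D3(BJ)/def2-SVP to M06-2X/def2-TZVP//B3LYP-D3(BJ)/def2-SVP raises the barrier, counted from the reactant at its lowest located minimum, by 2.6 kcal/mol.

Another functional remains, in ωB97X-D/def2-SVP. The saddle point now stands at a barrier of 17.0 kcal/mol in electronic energy above the reactant at its lowest located minimum at ωB97X-D/def2-SVP//B3LYP-D3(BJ)/def2-SVP in the gas phase. For the two sides the calculation has a reaction energy in electronic energy between the separate, relaxed molecules of the two sides at ωB97X-D/def2-SVP//B3LYP-D3(BJ)/def2-SVP in the gas phase that comes to -27.1 kcal/mol. In electronic energy in the gas phase, the change from B3LYP-D3(BJ)/def2-SVP to ωB97X-D/def2-SVP//B3LYP-D3(BJ)/def2-SVP raises the barrier, counted from the reactant at its lowest located minimum, by 5.9 kcal/mol.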